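`C[C:9](Cl)=[C:2]=O.C1[CH:6]=[CH:8]1`

A methyl group and a chlorine atom sit on C9, and C2 next to it carries the oxygen, in the reaction as drawn: `C[C:9](Cl)=[C:2]=O.C1[CH:6]=[CH:8]1>>C[C@@:9]1(Cl)[C:2](=O)[C@@H:6]2C[C@H:8]12`. The step drawn here, read from left to right, is a [2+2] cycloaddition of a ketene with an alkene to a cyclobutanone. One molecule, `C[C:9](Cl)=[C:2]=O`, is the ketene: C9 is joined by a double bond to C2, and C2 by a double bond to oxygen. The other, `[CH:8]1=[CH:6]C1`, is cyclopropene, a three-membered carbon ring in which C6 and C8 share the double bond, each bears one hydrogen, and a methylene carbon bridges them. Two bonds form: C9-C8 and C2-C6. C9-C2 drops to a single bond, and C6-C8 drops to a single bond. In the product `C[C@@:9]1(Cl)[C:2](=O)[C@@H:6]2C[C@@H:8]21`, C9, C2, C6 and C8 make up a four-membered ring, which shares C6-C8 with the three-membered ring. The product is drawn with a defined configuration at C9, C6 and C8. A barrier is counted from the separated molecules; the structures are the gas-phase ones throughout, and a solvent model is laid on them in single-point calculations; the barriers told here are electronic energies, all at B3LYP-D3(BJ)/def2-SVP. In the gas phase this step's barrier is 9.2 kcal/mol; in a conductor-like polarizable continuum model of acetonitrile it is 5.4 kcal/mol; that makes a shift of -3.8 kcal/mol. With 72 steps of this class counted, this change of medium moves the barrier by -3.5 kcal/mol in the median; -5.8 kcal/mol to -1.8 kcal/mol covers eight of ten steps; this step is one of the counted; it lies within that span. As for a further step of this class, take 3.5 kcal/mol off its barrier in the gas phase to estimate the one in the conductor-like model of acetonitrile; the margin that goes with the estimate is 2.3 kcal/mol (so far does the span reach from its median); the margin speaks of the shift alone and leaves open whether the continuum model is right; at 2.3 kcal/mol the margin is over half of the median's 3.5 kcal/mol: the rule says which way the barrier shifts rather than how far. This step's barrier by the rule is 9.2 kcal/mol less 3.5 kcal/mol, which is 5.7 kcal/mol; the barrier computed in the conductor-like model of acetonitrile is 5.4 kcal/mol; the two lie 0.3 kcal/mol apart, inside the margin; with nothing taken off the gap would be 3.8 kcal/mol.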